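The bonds that have to be made and broken are read off the labelled reaction: `N#C[C:7]1=[C:2](C#N)[C@H:9]2[CH2:10][CH2:4][C@@H:1]1[CH:5]=[C:6]2C1CCC1>>N#C[c:7]1[c:2](C#N)[cH:9][c:6](C2CCC2)[cH:5][cH:1]1.[CH2:10]=[CH2:4]`. As drawn, from left to right, this step is a retro-Diels-Alder loss of an alkene from a bicyclooctadiene to an arene. The two bonds to break are C9-C10 and C1-C4, and no bond has to be made between atoms that the reactant holds apart. The reactant is a bicyclic diene whose bridgehead carbons are C1 and C9, each carrying one hydrogen. Three bridges join them. One is a pair of methylene groups, with C4 on C1 and C10 on C9. The second is C7 and C2, joined by a double bond, with C7 on C1 and C2 on C9; each of these carbons carries a cyano group. The third is C5 and C6, also joined by a double bond, with C5 on C1 and C6 on C9; C5 carries one hydrogen and C6 a cyclobutyl group, a four-membered ring attached through one of its carbons. Cleaving C9-C10 and C1-C4 releases C4 and C10 as ethene, in which C4-C10 rises to a double bond. The other product is a benzene ring running C1, C5, C6, C9, C2, C7, with hydrogens on C1, C5 and C9. C9-C2, C9-C6, C7-C1 and C1-C5, drawn single in the reactant, and C2-C7 and C5-C6, drawn double there, stand as ring bonds of that arene. C1 and C9 are stereocentres in the reactant; in the arene neither is. Each barrier stands above the reactant at its lowest located minimum; every barrier here is an electronic energy at B3LYP-D3(BJ)/def2-SVP; nothing was optimised in a solvent model: the gas-phase geometries are kept, and the energy in such a model is computed on them as they are. For this step a barrier of 31.2 kcal/mol in the gas phase stands beside one of 30.0 kcal/mol in a conductor-like polarizable continuum model of acetonitrile, and the shift is -1.2 kcal/mol. With 158 steps of this class counted, the shifts centre on a median of -0.7 kcal/mol, with eight of ten inside -1.2 kcal/mol to -0.1 kcal/mol; this step is one of the counted; it lies at the lower edge of that span. Turning to a further step of this class, the barrier in the conductor-like model of acetonitrile is estimated as the one in the gas phase less 0.7 kcal/mol; the margin on that is 0.6 kcal/mol, the farthest that the span runs from its median; the margin takes up the spread of the shift: how near a continuum model comes to a real solvent is another matter; at 0.6 kcal/mol the margin is over half of the median's 0.7 kcal/mol: the rule says which way the barrier shifts rather than how far. For the step at hand, 31.2 kcal/mol less 0.7 kcal/mol gives 30.5 kcal/mol; in the conductor-like model of acetonitrile the calculation finds 30.0 kcal/mol; the gap, 0.5 kcal/mol, lies inside the margin; without the 0.7 kcal/mol of the rule the gap is 1.2 kcal/mol.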